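The groups on the reacting atoms can be read off the drawn reaction, `C/[C:5](=[CH:2]/[C:4](C(F)(F)F)=[O:9])[O:8][C:1](=O)c1cccnc1>>C[C:5](/[CH:2]=[C:4](/C(F)(F)F)[O:9][C:1](=O)c1cccnc1)=[O:8]`. In the reactant, C5 bears a methyl group and the oxygen O8, and a carbon-carbon double bond joins it to C2, a carbon with one hydrogen. Next to C2 stands C4, which bears a trifluoromethyl group and the carbonyl oxygen O9. O8 links C5 to C1, the carbonyl carbon of an ester group, and C1 carries its own carbonyl oxygen and a pyridine ring, attached at the ring carbon that has one ring atom between it and the ring nitrogen. The reactant is an enol ester, with the ester oxygen O8 on the alkene carbon C5 and a ketone carbonyl group at C4. The acyl group moves from one oxygen of the chain to the other: the O8-C1 bond breaks and the O9-C1 bond forms. Along the chain, the C5-O8 bond rises to a double bond, the C2-C5 bond drops to a single bond, the C4-C2 bond rises to a double bond and the O9-C4 bond drops to a single bond. In the product, O9 is the ester oxygen on the alkene carbon C4, and C5 is a ketone carbon.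

36 reactions that we have computed ourselves make up a card (the numbers of one class's reactions, counted together) of this reaction's class: each is, as drawn, a 1,5-shift of an acyl group between the two oxygens of an enol ester of a 1,3-dicarbonyl compound; they all start from an enol ester formed at the acetyl group of a 1,3-diketone or the formyl group of a 3-oxoaldehyde with an aryl or hetaryl group on the ketone carbon, on the shifting acyl carbon or on the middle carbon; each holds 17 to 21 non-hydrogen atoms in all. A barrier counts from the minimum at the reactant end of the path; all energies are electronic, at ωB97M-V/def2-TZVP//B3LYP-D3(BJ)/def2-SVP in the gas phase. Half of the card's barriers lie under 15.4 kcal/mol, half over it; the middle eight tenths reach from 12.2 kcal/mol to 17.8 kcal/mol. With each member left out in turn, the median of the others misses its barrier by 1.8 kcal/mol on the mean and comes within two kcal/mol for 58% of them. The estimate for this reaction is 15.3 kcal/mol: the median of the members beside it. This reaction's barrier from the calculation itself is 17.4 kcal/mol. That lies inside the span of the card's middle eight tenths. The estimate is 2.1 kcal/mol too low; this miss is about as large as the card's mean error, 1.8 kcal/mol. At the saddle point, O9-C1 spans 1.68 Å to 1.78 Å over the card's middle eight tenths, is estimated at 1.75 Å and calculated at 1.79 Å; O8-C1 spans 1.68 Å to 1.78 Å over the card's middle eight tenths, is estimated at 1.76 Å and calculated at 1.79 Å.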